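What does this phenoxy-bearing oxygen ring turn into when it opens, and which of its bonds are involved?

Let us take it slowly and read everything from the drawing, beginning with the groups on the reacting atoms in `c1ccc(O[C@H:6]2[CH:7]=[CH:1][O:8]2)cc1>>c1ccc(O/[CH:6]=[CH:7]/[CH:1]=[O:8])cc1`: C6 bears a phenoxy group and one hydrogen, C7 and C1 each bear one hydrogen, and O8 has its two ring bonds.

As drawn, from left to right, this step is a four-electron ring opening of a 2H-oxete.

On the left, the ring holds four atoms, O8, C6, C7 and C1, with a carbon-carbon double bond between C7 and C1. C6 is bonded to two oxygens, O8 and the phenoxy oxygen, and it is the stereocentre of the reactant as drawn.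

On the right stands an open chain: an aldehyde whose carbonyl group is C1 and O8, joined through C7 to C6, which still bears the phenoxy group. The carbon-carbon double bond of this chain is drawn trans.

Now the bonds, one at a time. O8-C6 breaks, and the ring is gone with it. O8-C1 rises to a double bond. C7-C6 rises to a double bond. C1-C7 drops to a single bond.

Each reaction energy is taken between the reactant and the product, each at its lowest located minimum; electronic energies in the gas phase are used throughout; only the level of the energy changes: the geometries are those of B3LYP-D3(BJ)/def2-SVP.

The reaction energy of this step is -29.8 kcal/mol at B3LYP-D3(BJ)/def2-SVP, -24.1 kcal/mol at ωB97M-V/def2-TZVP: a shift of +5.7 kcal/mol.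

For this class (319 counted steps), the median shift is +4.3 kcal/mol, with eight of ten between +2.6 kcal/mol and +5.8 kcal/mol; this step, one of those counted, lies inside that span.

Given a further step of the class, add 4.3 kcal/mol to its reaction energy at B3LYP-D3(BJ)/def2-SVP to estimate the one at ωB97M-V/def2-TZVP, usually to within 1.7 kcal/mol, as far as that span reaches from the median; it is the shift's spread that the margin measures: how near either level comes to the true value is another matter.

On this step: -29.8 kcal/mol plus 4.3 kcal/mol gives -25.5 kcal/mol, where ωB97M-V/def2-TZVP gives -24.1 kcal/mol; the difference, 1.4 kcal/mol, is inside the margin.

How often such an estimate holds was counted on some computed cases of the class; for further cases it may hold less often.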